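How high is the barrier for closing this cation into a ring, and is that one number or several?

Start with the drawing. In `COC[C+]([CH:4]=[CH2:9])[CH:3]=[CH2:7]` the positive carbon carries a methoxymethyl group and two vinyl groups. One vinyl group is C3 with its methylene end C7, and the other is C4 with its methylene end C9. Both methylene ends bear hydrogens alone. The reaction joins those two ends: C9-C7 forms, while C9-C4 and C3-C7 each drop to a single bond and the bond from C3 to the carbon that carries the methoxymethyl group rises to a double bond. The product `COCC1=[CH:3][CH2:7][CH2:9][CH+:4]1` holds a five-membered ring. The methoxymethyl group now stands on a ring carbon between C3 and C4.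

What would one expect from these structures alone? The forecaster reasoned that the closure trades a pi bond for a sigma bond. That trade should make the step clearly downhill. The loss of extended conjugation should temper the gain. The ether oxygen might donate weakly to the positive centre on both sides, and the forecaster thought the more flexible open cation would benefit slightly more. That help should trim the energy released and add to the barrier. The forecaster judged that the main cost of the climb would be pyramidalizing the ends and twisting the framework out of conjugation.

Any number needs a convention first: the level is ωB97M-V/def2-TZVP//B3LYP-D3(BJ)/def2-SVP in the gas phase and the energies are given in electronic energy, unless something else is named; a barrier is counted from the reactant at its lowest located minimum. With that settled, the calculation gives a barrier of 6.8 kcal/mol in electronic energy above the reactant at its lowest located minimum at ωB97M-V/def2-TZVP//B3LYP-D3(BJ)/def2-SVP in the gas phase. On the height of the climb, the blind forecast of 13.0 kcal/mol for the barrier in electronic energy above the reactant at its lowest located minimum at ωB97M-V/def2-TZVP//B3LYP-D3(BJ)/def2-SVP in the gas phase came out 6.2 kcal/mol too high. Between the two sides of the reaction the calculation places a reaction energy of -22.6 kcal/mol in electronic energy between the separate, relaxed molecules of the two sides at ωB97M-V/def2-TZVP//B3LYP-D3(BJ)/def2-SVP in the gas phase. The blind forecast of -15.0 kcal/mol for the reaction energy in electronic energy between the separate, relaxed molecules of the two sides at ωB97M-V/def2-TZVP//B3LYP-D3(BJ)/def2-SVP in the gas phase came out 7.6 kcal/mol too high.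

Where does the count begin? The path itself supplies a second zero, and from it comes a barrier of 6.8 kcal/mol in electronic energy above the minimum at the reactant end of the path at ωB97M-V/def2-TZVP//B3LYP-D3(BJ)/def2-SVP in the gas phase.

Next, the method. The barrier in electronic energy above the reactant at its lowest located minimum in the gas phase, always with the saddle point and the minima on both sides as optimised at B3LYP-D3(BJ)/def2-SVP, comes to 8.6 kcal/mol at B3LYP-D3(BJ)/def2-SVP, 7.5 kcal/mol at M06-2X/6-311+G(d,p), 6.5 kcal/mol at PBE0-D3(BJ)/def2-SVP, 8.1 kcal/mol at ωB97X-D/6-311+G(d,p) and 6.8 kcal/mol at ωB97M-V/def2-TZVP. Step by step, going from B3LYP-D3(BJ)/def2-SVP to M06-2X/6-311+G(d,p)//B3LYP-D3(BJ)/def2-SVP, in electronic energy in the gas phase, lowers the barrier, counted from the reactant at its lowest located minimum, by 1.1 kcal/mol. In the same way, going from B3LYP-D3(BJ)/def2-SVP to PBE0-D3(BJ)/def2-SVP//B3LYP-D3(BJ)/def2-SVP, in electronic energy in the gas phase, lowers the barrier, counted from the reactant at its lowest located minimum, by 2.1 kcal/mol. Last, going from B3LYP-D3(BJ)/def2-SVP to ωB97X-D/6-311+G(d,p)//B3LYP-D3(BJ)/def2-SVP, in electronic energy in the gas phase, moves the barrier, counted from the reactant at its lowest located minimum, by 0.6 kcal/mol, which counts as about the same.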